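`Br[C:6]#[N+:8][O-:4].COC(=O)[CH:9]=[C:1](C)C`

Both reactions start from the same molecule, `Br[C:6]#[N+:8][O-:4]`, and both join it to a carbon-carbon double bond with two methyl groups on C1 and one hydrogen on C9. In both, C6 bonds to C9 and O4 bonds to C1, and a ring of five atoms closes. The methoxycarbonyl reaction is drawn as `Br[C:6]#[N+:8][O-:4].COC(=O)[CH:9]=[C:1](C)C>>COC(=O)[C@@H:9]1[C:6](Br)=[N:8][O:4][C:1]1(C)C`. Its group on C9 is attached through the ester carbonyl carbon. The partner in the other reaction, `CC(=O)OC[CH:9]=[C:1](C)C`, has acetoxymethyl on C9 in its place, attached through a methylene carbon that carries the acetate oxygen. The change sits on a reacting atom: C9 gains a bond in this step.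

What does this exchange do to the barrier? What does it do to the bond at C9, to the bond at the other end of the ring, and to the balance between them? For the energies, unless the sentence names something else, read every energy as electronic energy at ωB97M-V/def2-TZVP on geometries from B3LYP-D3(BJ)/def2-SVP in the gas phase and every barrier as measured from the separated molecules. In the calculation, going from the methoxycarbonyl member to the acetoxymethyl member raises the barrier in electronic energy above the separated molecules at ωB97M-V/def2-TZVP//B3LYP-D3(BJ)/def2-SVP in the gas phase by 1.5 kcal/mol, from 9.4 kcal/mol to 10.9 kcal/mol.

Now the transition state of each member. In both, the reacting atoms form a ring of five atoms. In the methoxycarbonyl member it is s-cis: the carbonyl oxygen of the group on C9 lies on the same side of its bond to C9 as the double bond C9-C1. For the progress of the bonds, the bond orders are of Wiberg's kind, in the IAO basis, at B3LYP-D3(BJ)/def2-SVP. The exchange was made on C9, and the question goes to C6-C9: how far has it come in each member? Then O4-C1, at the other end of the forming ring: has the exchange reached it as well? The two members are about the same in the mean share of their change in bond order that the two forming bonds have made, the share of its change in bond order that C6-C9 has made and the share of its change in bond order that O4-C1 has made, all at the transition state.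

How evenly do the bonds change? Here the members part: the synchronicity at the transition state of the acetoxymethyl member, 0.84, is smaller than that at the transition state of the methoxycarbonyl member, 0.95. As for where this point stands on the path, the transition state is early in both members.

The step ends in `COC(=O)[C@@H]1C(Br)=NOC1(C)C` for the methoxycarbonyl member and in `CC(=O)OC[C@@H]1C(Br)=NOC1(C)C` for the acetoxymethyl member. Between the two ends of the step, the reaction energy in electronic energy between the separate, relaxed molecules of the two sides at ωB97M-V/def2-TZVP//B3LYP-D3(BJ)/def2-SVP in the gas phase for the acetoxymethyl member, -60.5 kcal/mol, is lower than that for the methoxycarbonyl member, -56.5 kcal/mol. The barriers also come at a second level: the barrier in electronic energy above the separated molecules at B3LYP-D3(BJ)/def2-SVP in the gas phase for the acetoxymethyl member, 5.7 kcal/mol, is higher than that for the methoxycarbonyl member, 4.6 kcal/mol.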